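`Cl/[CH:2]=[CH:8]/[CH:9]=[CH2:3].C=CC(=O)[CH:4]=[CH2:5]`

Student: How high is the barrier for this cycloaddition, and what does each level of theory make of it?

Begin with the bonds. Two new bonds form, C3-C5 and C2-C4. They join the ends of the diene `Cl/[CH:2]=[CH:8]/[CH:9]=[CH2:3]` to one vinyl group of the dienone `C=CC(=O)[CH:4]=[CH2:5]`. In the diene, C3-C9 drops to a single bond and C8-C2 drops to a single bond, while the middle bond C9-C8 rises to a double bond. In the other molecule, C5-C4 drops to a single bond. The product is `C=CC(=O)[C@@H:4]1[C@H:2](Cl)[CH:8]=[CH:9][CH2:3][CH2:5]1`, a cyclohexene in which the chlorine stays on C2 and the remaining enone group hangs on the neighbouring C4.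

At the saddle point the reacting atoms form a ring of six atoms, C2, C8, C9, C3, C5 and C4; the arrangement is endo, with the diene s-cis. This saddle point and the minima on both sides of it were optimised at B3LYP-D3(BJ)/def2-SVP in the gas phase. Every other level enters as a single point on those same optimised structures.

Two things are open. What barrier does each level assign to this step? And what shift separates each of the other levels from the level of the geometry?

Before any energy, the convention: barriers are counted from the separated molecules; unless something else is named they are given in electronic energy, in the gas phase, at B3LYP-D3(BJ)/def2-SVP.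

With the geometry's own level, the calculation finds a barrier in electronic energy above the separated molecules at B3LYP-D3(BJ)/def2-SVP in the gas phase that comes to 6.7 kcal/mol. Next, a single point with the other functional gives a barrier in electronic energy above the separated molecules at ωB97X-D/6-311+G(d,p)//B3LYP-D3(BJ)/def2-SVP in the gas phase that comes to 13.3 kcal/mol. The last of the three levels yields a barrier in electronic energy above the separated molecules at ωB97X-D/def2-TZVP//B3LYP-D3(BJ)/def2-SVP in the gas phase that comes to 15.0 kcal/mol.

Now the energy of the whole reaction, in the same order of levels. The step comes with a reaction energy in electronic energy between the separate, relaxed molecules of the two sides at B3LYP-D3(BJ)/def2-SVP in the gas phase that comes to -46.6 kcal/mol. Then comes a reaction energy in electronic energy between the separate, relaxed molecules of the two sides at ωB97X-D/6-311+G(d,p)//B3LYP-D3(BJ)/def2-SVP in the gas phase that comes to -48.5 kcal/mol. The third value is a reaction energy in electronic energy between the separate, relaxed molecules of the two sides at ωB97X-D/def2-TZVP//B3LYP-D3(BJ)/def2-SVP in the gas phase that comes to -45.8 kcal/mol.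

That leaves the shifts in the barrier. For the second level, going from B3LYP-D3(BJ)/def2-SVP to ωB97X-D/6-311+G(d,p)//B3LYP-D3(BJ)/def2-SVP, in electronic energy in the gas phase, raises the barrier, counted from the separated molecules, by 6.6 kcal/mol. For the third, going from B3LYP-D3(BJ)/def2-SVP to ωB97X-D/def2-TZVP//B3LYP-D3(BJ)/def2-SVP, in electronic energy in the gas phase, raises the barrier, counted from the separated molecules, by 8.3 kcal/mol.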